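We begin with the bonds that change, and for that we need the step on the board: `O=[C:5]1[CH2:1][C@:3](c2ccccc2)(c2ccccc2F)[O:9]1>>O=[C:5]=[O:9].Fc1ccccc1[C:3](c1ccccc1)=[CH2:1]`. C1-C5 breaks, C3-O9 breaks, C1-C3 rises to a double bond, and O9-C5 rises to a double bond. The ring of the reactant has four atoms. C3 carries a phenyl group and a fluorophenyl group, C1 is a methylene end, and C5 carries the oxygen outside the ring. C5 and O9 leave in carbon dioxide, and C1 and C3 end up as the two carbons of the alkene.

As drawn, from left to right, this step is a loss of carbon dioxide from a beta-lactone ([2+2] cycloreversion to an alkene).

How high is the saddle point on the way from this ring to these two products? And once we have a number, what exactly does it count: which kind of energy, and from which zero?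

We fix a convention now: what follows is electronic energy at ωB97M-V/def2-TZVP on geometries from B3LYP-D3(BJ)/def2-SVP in the gas phase wherever nothing else is named, with each barrier counted from the reactant at its lowest located minimum. The climb to the saddle point comes out as a barrier in electronic energy above the reactant at its lowest located minimum at ωB97M-V/def2-TZVP//B3LYP-D3(BJ)/def2-SVP in the gas phase that comes to 36.8 kcal/mol. That number is bare electronic energy. We take the next kind along, and the calculation places the same saddle point at a barrier in electronic energy with zero-point energy above the reactant at its lowest located minimum at ωB97M-V/def2-TZVP//B3LYP-D3(BJ)/def2-SVP in the gas phase that comes to 34.8 kcal/mol.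

The enthalpy of activation is the difference in enthalpy between the transition state and the reactant, each with its zero-point and thermal terms on top of the electronic energy. For this step we have a barrier in enthalpy above the reactant at its lowest located minimum at ωB97M-V/def2-TZVP//B3LYP-D3(BJ)/def2-SVP in the gas phase that comes to 35.1 kcal/mol. Free energy comes next, and here the step has a barrier in free energy (harmonic, 1 atm) above the reactant at its lowest located minimum at ωB97M-V/def2-TZVP//B3LYP-D3(BJ)/def2-SVP in the gas phase that comes to 34.3 kcal/mol. Treating the low modes differently brings us to a barrier in free energy (low modes after Grimme, 1 atm) above the reactant at its lowest located minimum at ωB97M-V/def2-TZVP//B3LYP-D3(BJ)/def2-SVP in the gas phase that comes to 34.5 kcal/mol. The standard state is the last change on the board, and the computed value is a barrier in free energy (low modes after Grimme, 1 M) above the reactant at its lowest located minimum at ωB97M-V/def2-TZVP//B3LYP-D3(BJ)/def2-SVP in the gas phase that comes to 34.5 kcal/mol.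

From where are we counting all of this? Each of these numbers starts at the reactant at its lowest located minimum. The path has a starting point of its own. That start gives a barrier in electronic energy above the minimum at the reactant end of the path at ωB97M-V/def2-TZVP//B3LYP-D3(BJ)/def2-SVP in the gas phase that comes to 36.9 kcal/mol.

Where does the step lead? The step has a reaction energy of -12.1 kcal/mol in electronic energy between the minima at the two ends of the path at ωB97M-V/def2-TZVP//B3LYP-D3(BJ)/def2-SVP in the gas phase. The same path has a reaction energy of -14.7 kcal/mol in electronic energy between the minima at the two ends of the path at B3LYP-D3(BJ)/def2-SVP in the gas phase.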